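Two molecules meet here, and the groups at their reacting atoms can be read straight off the drawing: `O=C1CC[N+:4](=[CH2:7])[N-:9]1.CC(=O)N(C)[CH:1]=[CH2:5]>>CC(=O)N(C)[C@@H:1]1[CH2:7][N:4]2CCC(=O)[N:9]2[CH2:5]1`. C7 is a methylene end doubly bonded to the positively charged ring nitrogen N4. Next to N4 stands N9, which carries the negative charge and is bonded to the ring carbonyl carbon. In the other molecule, C1 bears a nitrogen with a methyl and an acetyl group, and C5 is the terminal methylene of the alkene.

Which bonds change? C7-C1 forms and N9-C5 forms, while C7-N4 drops to a single bond and C1-C5 drops to a single bond. As drawn, from left to right, this step is a 1,3-dipolar cycloaddition of an azomethine imine to an alkene.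

How high should the barrier be? The forecaster reasoned that the nitrogen on C1 would make C5 the electron-rich end of the alkene. It judged C7 the electron-poor end of the dipole and N9 its electron-rich end. The forecaster concluded that the drawn pairing would be mismatched and would deny the transition state a strong donor-acceptor interaction. The acyl group on the dipole nitrogen should push the barrier up a little more.

And the energy of the whole step? The forecaster reasoned that trading two pi bonds for two sigma bonds and quenching the charge separation should make the step strongly downhill. It thought the lost conjugation at the alkene's nitrogen and the new fused rings would give part of that back.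

Numbers now need a common footing: the level is ωB97M-V/def2-TZVP//B3LYP-D3(BJ)/def2-SVP in the gas phase, the energies are given in electronic energy and a barrier is counted from the separated molecules, unless something else is named. The calculation finds a 13.3 kcal/mol barrier above the separated molecules, in electronic energy at ωB97M-V/def2-TZVP//B3LYP-D3(BJ)/def2-SVP in the gas phase. The blind forecast of 17.0 kcal/mol for the barrier in electronic energy above the separated molecules at ωB97M-V/def2-TZVP//B3LYP-D3(BJ)/def2-SVP in the gas phase came out 3.7 kcal/mol too high.

From where else can the count begin? The two partners also form a complex, and from that zero the path shows a 26.1 kcal/mol barrier above the complex of the two partners, in electronic energy at ωB97M-V/def2-TZVP//B3LYP-D3(BJ)/def2-SVP in the gas phase.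

How far apart do the two zeros lie at the level of the geometries? Counted from the complex of the two partners the barrier in electronic energy at B3LYP-D3(BJ)/def2-SVP in the gas phase is 15.6 kcal/mol higher than counted from the separated molecules. Keep basis-set superposition in mind: with a double-zeta basis, partners that sit close use each other's basis functions, so the complex and the saddle point both come out a few kcal/mol too low relative to the separated molecules.

What do other levels make of the same saddle point? With the saddle point and the minima on both sides kept as optimised at B3LYP-D3(BJ)/def2-SVP, the barrier in electronic energy above the separated molecules in the gas phase comes to 9.8 kcal/mol at B3LYP-D3(BJ)/def2-SVP, 11.6 kcal/mol at M06-2X/6-311+G(d,p), 14.6 kcal/mol at M06-2X/def2-TZVP, 11.7 kcal/mol at PBE0-D3(BJ)/def2-TZVP and 13.3 kcal/mol at ωB97M-V/def2-TZVP.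

Level by level, set against B3LYP-D3(BJ)/def2-SVP, M06-2X/6-311+G(d,p)//B3LYP-D3(BJ)/def2-SVP raises the barrier, counted from the separated molecules, by 1.8 kcal/mol; both barriers are in electronic energy in the gas phase. Next, set against B3LYP-D3(BJ)/def2-SVP, M06-2X/def2-TZVP//B3LYP-D3(BJ)/def2-SVP raises the barrier, counted from the separated molecules, by 4.8 kcal/mol; both barriers are in electronic energy in the gas phase. Finally, set against B3LYP-D3(BJ)/def2-SVP, PBE0-D3(BJ)/def2-TZVP//B3LYP-D3(BJ)/def2-SVP raises the barrier, counted from the separated molecules, by 1.9 kcal/mol; both barriers are in electronic energy in the gas phase.

Does the medium count as well? Two continuum treatments of each of two solvents answer that. At B3LYP-D3(BJ)/def2-SVP, in electronic energy, a conductor-like polarizable continuum model of toluene in place of the gas phase raises the barrier, counted from the separated molecules, by 2.6 kcal/mol; at B3LYP-D3(BJ)/def2-SVP, in electronic energy, the SMD (solvation model based on density) continuum model of toluene in place of the gas phase raises the barrier, counted from the separated molecules, by 2.0 kcal/mol. At B3LYP-D3(BJ)/def2-SVP, in electronic energy, a conductor-like polarizable continuum model of acetonitrile in place of the gas phase raises the barrier, counted from the separated molecules, by 5.1 kcal/mol; at B3LYP-D3(BJ)/def2-SVP, in electronic energy, the SMD (solvation model based on density) continuum model of acetonitrile in place of the gas phase raises the barrier, counted from the separated molecules, by 4.5 kcal/mol.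

Where does the step lead? The path shows a reaction energy of -24.7 kcal/mol between the minima at the two ends of the path, in electronic energy at ωB97M-V/def2-TZVP//B3LYP-D3(BJ)/def2-SVP in the gas phase. It also shows a reaction energy of -19.3 kcal/mol between the minima at the two ends of the path, in electronic energy at B3LYP-D3(BJ)/def2-SVP in the gas phase. The step has a reaction energy of -38.8 kcal/mol between the separate, relaxed molecules of the two sides, in electronic energy at ωB97M-V/def2-TZVP//B3LYP-D3(BJ)/def2-SVP in the gas phase. The blind forecast of -38.0 kcal/mol for the reaction energy in electronic energy between the separate, relaxed molecules of the two sides at ωB97M-V/def2-TZVP//B3LYP-D3(BJ)/def2-SVP in the gas phase came out 0.8 kcal/mol too high, which counts as a hit.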